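I start with the drawing: `[CH:2]#[N+:5][NH-:8].C[C:4](C(=O)C(F)(F)F)=[CH2:3]>>C[C@:4]1(C(=O)C(F)(F)F)[CH:2]=[N:5][NH:8][CH2:3]1`. C2 carries one hydrogen and sits on a triple bond to N5, and N5 holds the positive charge. N8, next to it, carries one hydrogen and the negative charge. In the other partner, C4 bears a methyl group and a carbonyl group with a trifluoromethyl group on it. C3 is a bare methylene end.

As drawn, from left to right, this step is a 1,3-dipolar cycloaddition of a nitrile imine to an alkene.

Now I read off the bonds. C2-C4 forms. N8-C3 forms. C4-C3 drops to a single bond, and C2-N5 drops to a double bond. That settles the drawn changes. The new ring holds five atoms: C2, N5, N8, C3 and C4. I check each atom in it. C4 now has four carbon neighbours: the methyl carbon, the carbonyl carbon, C2 and C3. The methyl group and the carbonyl group stay on C4. C2 keeps its hydrogen. N8 keeps its hydrogen and gains C3 as a neighbour. C3 sits between N8 and C4. Both formal charges are gone in the product.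

Now I walk the path, and I fix my terms. Here the level is B3LYP-D3(BJ)/def2-SVP in the gas phase, energies are told in electronic energy and a barrier is measured from the complex of the two partners, save where something else is named. Bond orders are Wiberg bond orders in the IAO basis.

The atoms to watch are C2 and C4, then N8 and C3. Once 26% of the stretch of the path in which the bonds change lies behind, the electronic energy at B3LYP-D3(BJ)/def2-SVP in the gas phase has come to 6.1 kcal/mol above the complex of the two partners; C2-C4 measures 2.51 Å (bond order 0.13), N8-C3 measures 2.30 Å (0.23).

Where does the transition state lie? The transition state is reached at 34% of the stretch of the path in which the bonds change.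

How high is the barrier? The calculation finds a barrier that comes to 6.7 kcal/mol in electronic energy above the complex of the two partners at B3LYP-D3(BJ)/def2-SVP in the gas phase. Beside it stands a barrier that comes to 8.3 kcal/mol in electronic energy above the complex of the two partners at ωB97M-V/def2-TZVP//B3LYP-D3(BJ)/def2-SVP in the gas phase.

How far have the two forming bonds come at that point? The two forming bonds have made 25% of their change in bond order at the transition state, on average: by that measure (under 40% early, over 60% late) it is early; where it lies on the way, in per cent of the stretch, is another measure.

I note the shape there. The reacting atoms form a ring of five atoms. It is s-trans: the carbonyl group on C4 has its oxygen on the side of its bond to C4 away from the double bond C4-C3. The path runs in one stage.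

I return to C2-C4 and N8-C3. Once 76% of the stretch of the path in which the bonds change lies behind, the electronic energy at B3LYP-D3(BJ)/def2-SVP in the gas phase has come to 17.4 kcal/mol below the complex of the two partners; C2-C4 measures 1.97 Å (bond order 0.66), N8-C3 measures 1.74 Å (0.82). From the point at 76% of that stretch the energy has 32.9 kcal/mol yet to fall to the minimum at the product end of the path. The calculation gives a reaction energy of -50.3 kcal/mol in electronic energy between the minima at the two ends of the path at B3LYP-D3(BJ)/def2-SVP in the gas phase.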